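`CO[c:1]1[cH:5][cH:8]o[cH:4]1.C/[N:7]=[CH:2]/C1OCCO1`

A methoxy group sits on C1 of the five-membered ring. C1 is bonded to C4, one of the two carbons flanking the ring oxygen. The other flanking carbon is C8, reached from C1 through C5. On the other molecule, a methyl group sits on N7, and a five-membered ring with two oxygens sits on C2. The step as drawn is `CO[c:1]1[cH:5][cH:8]o[cH:4]1.C/[N:7]=[CH:2]/C1OCCO1>>CO[C:1]1=[CH:5][C@H:8]2O[C@@H:4]1[N:7](C)[C@@H:2]2C1OCCO1`.

The step drawn here, read from left to right, is a hetero-Diels-Alder reaction of a diene with a heterodienophile.

What has to change? C8-C2 and C4-N7 are the two new bonds. C2-N7 drops to a single bond, and C1-C5 rises to a double bond. C8-C5 and C1-C4 each drop to a single bond, and the ring oxygen ends up bridging C4 and C8.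

How high should the climb be? The forecaster reasoned that the ring would give up part of its stabilisation on the way to the saddle point. It thought that an imine lacking an electron-withdrawing group would do little to lower the barrier. The forecaster expected only slight help from the methoxy group.

What should the whole step release? The forecaster mistakenly thought that the ring's stabilisation would return in part, but the ring's aromaticity is wholly lost in the product. The forecaster reasoned that trading a carbon-nitrogen pi bond for a sigma bond would gain less than the carbon-carbon trade, and that the new enol ether would add a small stabilisation.

How high is the climb, then? The level is ωB97M-V/def2-TZVP//B3LYP-D3(BJ)/def2-SVP in the gas phase, the energies are given in electronic energy and a barrier is counted from the separated molecules, unless something else is named. On that footing the calculation gives a barrier of 22.7 kcal/mol in electronic energy above the separated molecules at ωB97M-V/def2-TZVP//B3LYP-D3(BJ)/def2-SVP in the gas phase. The blind forecast of 27.0 kcal/mol for the barrier in electronic energy above the separated molecules at ωB97M-V/def2-TZVP//B3LYP-D3(BJ)/def2-SVP in the gas phase proved 4.3 kcal/mol too high.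

What does each kind of energy make of that number? Zero-point energy is the vibrational energy that a molecule keeps even at absolute zero. With that term the climb comes out as a barrier of 24.1 kcal/mol in electronic energy with zero-point energy above the separated molecules at ωB97M-V/def2-TZVP//B3LYP-D3(BJ)/def2-SVP in the gas phase. Enthalpy brings a barrier of 23.4 kcal/mol in enthalpy above the separated molecules at ωB97M-V/def2-TZVP//B3LYP-D3(BJ)/def2-SVP in the gas phase. The next kind of energy yields a barrier of 37.9 kcal/mol in free energy (harmonic, 1 atm) above the separated molecules at ωB97M-V/def2-TZVP//B3LYP-D3(BJ)/def2-SVP in the gas phase. Treating the low modes after Grimme yields a barrier of 38.4 kcal/mol in free energy (low modes after Grimme, 1 atm) above the separated molecules at ωB97M-V/def2-TZVP//B3LYP-D3(BJ)/def2-SVP in the gas phase. A change of standard state then leads to a barrier of 36.5 kcal/mol in free energy (low modes after Grimme, 1 M) above the separated molecules at ωB97M-V/def2-TZVP//B3LYP-D3(BJ)/def2-SVP in the gas phase. Its harmonic counterpart is a barrier of 36.0 kcal/mol in free energy (harmonic, 1 M) above the separated molecules at ωB97M-V/def2-TZVP//B3LYP-D3(BJ)/def2-SVP in the gas phase.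

From where is the climb counted? Up to here the zero has been the separated molecules. The two partners also form a complex, and from that minimum the calculation has a barrier of 26.1 kcal/mol in electronic energy above the complex of the two partners at ωB97M-V/def2-TZVP//B3LYP-D3(BJ)/def2-SVP in the gas phase. Counted from the complex of the two partners the barrier in electronic energy at B3LYP-D3(BJ)/def2-SVP in the gas phase is 6.2 kcal/mol higher than counted from the separated molecules. One caution: in a basis of this size each partner borrows the other's basis functions once the two are close, which lowers the complex and the transition state by a few kcal/mol against the separated molecules (basis-set superposition). From the same complex, the free-energy count comes to a barrier of 28.6 kcal/mol in free energy (low modes after Grimme, 1 M) above the complex of the two partners at ωB97M-V/def2-TZVP//B3LYP-D3(BJ)/def2-SVP in the gas phase.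

Where does the step lead? It arrives at a reaction energy that comes to -12.7 kcal/mol in electronic energy between the separate, relaxed molecules of the two sides at ωB97M-V/def2-TZVP//B3LYP-D3(BJ)/def2-SVP in the gas phase. The blind forecast of -8.0 kcal/mol for the reaction energy in electronic energy between the separate, relaxed molecules of the two sides at ωB97M-V/def2-TZVP//B3LYP-D3(BJ)/def2-SVP in the gas phase proved 4.7 kcal/mol too high. The path carries a reaction energy that comes to -9.1 kcal/mol in electronic energy between the minima at the two ends of the path at ωB97M-V/def2-TZVP//B3LYP-D3(BJ)/def2-SVP in the gas phase. The calculation also holds a reaction energy that comes to -3.7 kcal/mol in electronic energy between the minima at the two ends of the path at B3LYP-D3(BJ)/def2-SVP in the gas phase.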